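`C[CH:8]([OH:7])[C:3](N)=[C:9](C)C`

Forecast first, numbers after. The forecaster pictured the step as a hydroxyl group shifting from one end of a three-carbon unit to the other. The forecaster reasoned that O7 would bridge C8 and C9 above C3, with both carbon-oxygen bonds partly present at once.

What I can read off the structures myself. The reactant is `C[CH:8]([OH:7])[C:3](N)=[C:9](C)C` and the product is `C/[CH:8]=[C:3](\N)[C:9](C)(C)[OH:7]`. In the reactant O7 sits on C8, which also carries a methyl group and a hydrogen. C3 bears the amino group and is double-bonded to C9, which carries two methyl groups. In the product O7 sits on C9. So C8-O7 breaks and C9-O7 forms. C3-C8 rises to a double bond, and C9-C3 drops to a single bond. The reacting atoms O7, C8, C3 and C9 make a ring of four atoms at the transition state.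

Now the reasoning toward the barrier. The forecaster thought that a shift of this kind would be electronically unfavourable, and it reasoned that the transition state would therefore carry charge separation. It pictured the carbon skeleton as something like an allyl cation paired with a hydroxide-like oxygen. The forecaster argued that the two methyl groups on C9 would support positive charge there, and, mistakenly, that the amino group on C3 would donate into the cationic framework; in fact C3 is the middle carbon, where an allyl cation's lowest empty orbital has a node. To the forecaster these donors should bring the cost down, while the four-membered geometry and poor overlap should keep a real price on it.

On position, the forecaster judged that the two sides would be close in energy, so it expected a central transition state. On the lengths, it expected both partial carbon-oxygen bonds to be long and alike. The forecaster thought that the breaking bond at C8 would be the shorter one, and that the forming bond at C9 would be somewhat longer.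

Geometry of the saddle point next. The calculation gives lengths of 2.25 Å for C8-O7 and 2.31 Å for C9-O7 at the transition state. For what follows, the bond orders are of Wiberg's kind, in the IAO basis and the charges are IAO charges, at B3LYP-D3(BJ)/def2-SVP on the data set's geometries. The two carbon-oxygen contacts show a C8-O7 bond order of 0.35 at the transition state and a C9-O7 bond order of 0.33. The carbon skeleton shows a C3-C8 bond order of 1.40 and a C9-C3 bond order of 1.35. On how far each carbon-oxygen bond has changed: C8-O7 has made 64% of its change in bond order, and C9-O7 has made 33% of its change in bond order. On the average, the two forming and breaking bonds have made 48% of their change in bond order on average. For the charges the calculation gives O7 with a charge of -0.77 e, beside C9 with a charge of 0.16 e and C8 with a charge of -0.01 e.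

Then the energies. A note on conventions: the level is B3LYP-D3/TZVP in the gas phase and the energies are given in electronic energy, unless something else is named; a barrier is counted from the reactant as the data set optimised it on its own. Bond orders and charges are ours, at B3LYP-D3(BJ)/def2-SVP on the geometries of the RGD1 data set; the energies are that set's own, at B3LYP-D3/TZVP; the set assigned the saddle point to this reaction with a trained classifier, and it reports no path followed from it at a DFT level. The data set lists this step in the opposite direction: the side told here as the reactant is the one that it lists as the product, and the barrier told here is counted from the data set's own energies of the saddle point and of that side. For the climb the calculation gives a barrier of 62.0 kcal/mol in electronic energy at B3LYP-D3/TZVP in the gas phase (above the reactant as the data set optimised it on its own). Between the two sides it gives a -2.8 kcal/mol reaction energy in electronic energy at B3LYP-D3/TZVP in the gas phase (between the molecules of the two sides, each as the data set optimised it on its own). For the way back it gives a 64.8 kcal/mol reverse barrier in electronic energy at B3LYP-D3/TZVP in the gas phase (above the product as the data set optimised it on its own).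

Verdicts, item by item. On the barrier: the blind forecast of 42.0 kcal/mol for the barrier in electronic energy at B3LYP-D3/TZVP in the gas phase (above the reactant as the data set optimised it on its own) was 20.0 kcal/mol too low. On where the saddle point lies: the blind forecast that the transition state would be central holds: the saddle point is central. On the breaking bond: the blind forecast of 2.05 Å for C8-O7 at the transition state was 0.20 Å too short. On the forming bond: the forecast of 2.15 Å for C9-O7 was 0.16 Å too short.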